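Which bonds change when the acetyl group of this enol ester moves, and how far does the barrier depend on the kind of calculation?

Begin by reading the groups off the reaction as drawn: `C[C:8](=O)[O:6]/[C:9](C)=[CH:7]\[C:3](c1ccc(F)cc1)=[O:1]>>C[C:8](=O)[O:1]/[C:3](c1ccc(F)cc1)=[CH:7]\[C:9](C)=[O:6]`. On the left, an acetyl group sits on O6, with C8 as its carbonyl carbon, bearing a methyl group and a doubly bonded oxygen of its own. O6 is in turn bonded to C9, which carries a methyl group and is double-bonded to C7. C7 bears one hydrogen and links C9 to C3. C3 is a ketone carbon: it holds O1 by a double bond and carries a phenyl group with fluorine in the para position.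

As drawn, from left to right, this step is a 1,5-shift of an acyl group between the two oxygens of an enol ester of a 1,3-dicarbonyl compound.

Trace the chain that joins the two oxygens: O1, C3, C7, C9, O6. C8 is bonded to O6 on the left and to O1 on the right, and it keeps its methyl group and its carbonyl oxygen. One bond forms, O1-C8, and one breaks, O6-C8. Four bonds of the chain change their order as drawn. C3-C7 rises to a double bond, and C9-O6 rises to a double bond. O1-C3 drops to a single bond, and C7-C9 drops to a single bond. The hydrogen on C7, the methyl group on C9 and the fluorophenyl group on C3 stay on their atoms. The product is again an enol ester, now with the acetyl group on O1, and C9 has become a ketone carbon with O6 as its carbonyl oxygen.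

Electronic energies in the gas phase, barriers from the reactant at its lowest located minimum; both levels on geometries from B3LYP-D3(BJ)/def2-SVP. 12.0 kcal/mol at B3LYP-D3(BJ)/def2-SVP, 13.7 kcal/mol at ωB97M-V/def2-TZVP: this step's barrier moves by +1.7 kcal/mol between the two. Eight of ten of the 160 steps of its class computed alike show a move between +1.0 kcal/mol and +2.9 kcal/mol, with a median of +1.8 kcal/mol: this step lies inside that span. Add the class's median to a barrier at B3LYP-D3(BJ)/def2-SVP: in eight of ten or more of these steps the sum lay within 1.1 kcal/mol of the barrier at ωB97M-V/def2-TZVP; on a next step of the class allow for as much. For this step too the sum came within the allowance: 13.8 kcal/mol, 0.1 kcal/mol from its barrier at ωB97M-V/def2-TZVP.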